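`CC[N:7](O)[CH:5]=O.C[CH3:4]`

I start with the bonds. C4-C5 forms. N7-H4 forms. H4-C4 breaks. N7-C5 breaks. That makes two bonds made and two bonds lost.

Now the partners. One is `CC[N:7](O)[CH:5]=O`. N7 carries an ethyl group, a hydroxyl group and the formyl carbon C5. The other is `C[CH3:4]`. C4 is one of its two carbons, and H4 sits on C4. So H4 goes to N7, and C4 goes to C5. C5 keeps its oxygen and its own hydrogen, and the product on that side is `CCC=O`. N7 keeps its ethyl and hydroxyl groups, and the product on that side is `CCNO`.

This is one step with one saddle point. At the saddle point the reacting atoms form a ring of four atoms: C4, C5, N7 and H4. The saddle point and the minima on both sides were optimised at B3LYP-D3(BJ)/def2-SVP. I treat B3LYP/def2-SVP and M06-2X/def2-TZVP as single points on those geometries.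

I have four open questions. What does the dispersion term do to the barrier? What does M06-2X/def2-TZVP do to it? How high is the barrier at each level? What is the reaction energy at each level?

I fix my convention now: what follows is electronic energy at B3LYP-D3(BJ)/def2-SVP in the gas phase wherever nothing else is named, with each barrier counted from the separated molecules.

I take the dispersion term and commit to its number. At B3LYP-D3(BJ)/def2-SVP, in electronic energy, the D3(BJ) dispersion term lowers the barrier, counted from the separated molecules, by 5.2 kcal/mol.

Next comes the other single point. In electronic energy in the gas phase, the change from B3LYP-D3(BJ)/def2-SVP to M06-2X/def2-TZVP//B3LYP-D3(BJ)/def2-SVP raises the barrier, counted from the separated molecules, by 3.3 kcal/mol.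

Now I write down the barriers themselves, starting from the geometry's own level. On the geometries optimised at B3LYP-D3(BJ)/def2-SVP, the saddle point's and those of the minima on both sides, the barrier in electronic energy above the separated molecules in the gas phase comes to 72.5 kcal/mol at B3LYP-D3(BJ)/def2-SVP, 77.6 kcal/mol at B3LYP/def2-SVP and 75.7 kcal/mol at M06-2X/def2-TZVP.

That leaves the two sides of the step, with the products set against the starting molecules. The calculation gives a reaction energy in electronic energy between the separate, relaxed molecules of the two sides at B3LYP-D3(BJ)/def2-SVP in the gas phase that comes to 17.9 kcal/mol. I note beside it a reaction energy in electronic energy between the separate, relaxed molecules of the two sides at B3LYP/def2-SVP//B3LYP-D3(BJ)/def2-SVP in the gas phase that comes to 17.7 kcal/mol. My final entry is a reaction energy in electronic energy between the separate, relaxed molecules of the two sides at M06-2X/def2-TZVP//B3LYP-D3(BJ)/def2-SVP in the gas phase that comes to 15.0 kcal/mol.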